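The forecaster had the structures, the bonds that change, the level, the medium and the question before it. No number of the calculation was open to it. The reaction as drawn is `N#Cc1cccc([N:7]=[N+:9]=[N-:4])c1.C[C:8]#[C:5]c1ccoc1>>C[c:8]1[n:4][n:9][n:7](-c2cccc(C#N)c2)[c:5]1-c1ccoc1`. As drawn, from left to right, this step is a 1,3-dipolar cycloaddition of an azide to an alkyne. Partner A is `N#Cc1cccc([N:7]=[N+:9]=[N-:4])c1`, which bears N4, N7 and N9, and partner B is `C[C:8]#[C:5]c1ccoc1`, which bears C5 and C8. Two bonds form, N7-C5 and N4-C8, and a five-membered ring closes through N7, N9, N4, C8 and C5. In the drawing, N7 carries the aryl ring with its cyano group, C5 carries the furan ring, and C8 carries the methyl group.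

The forecaster reasoned that the cyano group would leave the azide poor in electrons. It reasoned that the main orbital interaction would run from the filled alkyne orbital into the empty azide orbital, concentrated on N4. The forecaster expected the furan ring to push the larger filled-orbital coefficient onto C8. It also pictured the two ring substituents meeting across the N7-C5 contact. From these two arguments the forecaster concluded that N4-C8 would be the shorter contact at the saddle point and N7-C5 the longer one. For the barrier, the forecaster expected the polarity match and the dispersion between the two stacked partners to pull it down, and it expected the meeting of the two rings to push it up. The forecaster pictured a saddle point with both distances still beyond bonding values and the alkyne already bent, and it concluded that the transition state would be central.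

The saddle point in the calculation carries a single imaginary frequency of 392i cm-1, and the path runs in one stage. Its geometry has an N7-C5 distance of 2.33 Å at the transition state. On this contact, the forecast of 2.30 Å for N7-C5 came out 0.03 Å too short, which counts as a hit. The second new bond stands at an N4-C8 distance of 2.07 Å. The forecast of 2.15 Å for N4-C8 came out 0.08 Å too long, which counts as a hit. The finished ring has an N7-C5 distance of 1.38 Å at the product end of the path and an N4-C8 distance of 1.36 Å. The motion over the saddle point involves both contacts: N7-C5 makes up 28% of the stretching of the two forming bonds in the imaginary mode, and N4-C8 makes up 72% of the stretching of the two forming bonds in the imaginary mode.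

The energies come next, and unless something else is named, an energy here is an electronic energy at B3LYP-D3(BJ)/def2-TZVP on geometries from B3LYP-D3(BJ)/def2-SVP in the gas phase and a barrier is counted from the complex of the two partners. The step as a whole carries a -52.1 kcal/mol reaction energy between the minima at the two ends of the path, in electronic energy at B3LYP-D3(BJ)/def2-TZVP//B3LYP-D3(BJ)/def2-SVP in the gas phase. The climb to the saddle point comes out as a barrier of 24.3 kcal/mol above the complex of the two partners, in electronic energy at B3LYP-D3(BJ)/def2-TZVP//B3LYP-D3(BJ)/def2-SVP in the gas phase. The blind forecast of 26.0 kcal/mol for the barrier in electronic energy above the complex of the two partners at B3LYP-D3(BJ)/def2-TZVP//B3LYP-D3(BJ)/def2-SVP in the gas phase came out 1.7 kcal/mol too high, which counts as a hit.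

The frontier orbitals of the separate partners include the HOMO of partner B at -6.1 eV at B3LYP-D3(BJ)/def2-SVP and the LUMO of partner A at -2.0 eV at B3LYP-D3(BJ)/def2-SVP. Across the two partners, the gap from the HOMO of partner A to the LUMO of partner B at B3LYP-D3(BJ)/def2-SVP, 6.7 eV, is larger than the gap from the HOMO of partner B to the LUMO of partner A at B3LYP-D3(BJ)/def2-SVP, 4.0 eV. The remaining question concerns the electronic structure of the saddle point, and by bond order is meant the Wiberg bond order in the IAO basis, by charge the IAO charge, at B3LYP-D3(BJ)/def2-SVP. The new contacts there have an N7-C5 bond order of 0.21 at the transition state and an N4-C8 bond order of 0.35. The bonds of the two partners stand at an N9-N4 bond order of 2.10 and a C5-C8 bond order of 2.40. As for charge, partner A has taken up 0.10 e of charge at the transition state, and partner B has given up 0.10 e of charge at the transition state. Progress along the two new contacts can be put on one scale: N7-C5 has covered 17% of the way to its product bond order at the transition state, and N4-C8 has covered 26% of the way to its product bond order. On average the two forming bonds stand at 22% of their change in bond order. For the position of the saddle point on the path, the blind forecast that the transition state would be central does not hold: this is an early transition state.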